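`C[Si:8](C)(C)[C@@H:5]1[CH:2]=[CH:1][CH:3]=[C:7]1F>>C[Si:8](C)(C)[C@:7]1(F)[CH:5]=[CH:2][CH:1]=[CH:3]1`

`CC(=O)[C:7]1=[CH:3][CH:1]=[CH:2][C@H:5]1[Si:8](C)(C)C>>CC(=O)[C@:7]1([Si:8](C)(C)C)[CH:3]=[CH:1][CH:2]=[CH:5]1`

Each of the two reactions drawn here, read from left to right, is a [1,5]-sigmatropic shift of a silyl group around a cyclopentadiene ring.

The single change between the two structures is the group on C7: a fluorine atom in the fluoro member, an acetyl group in the acetyl member. Each reactant is a cyclopentadiene, a five-membered carbon ring with double bonds C7-C3 and C1-C2. Its saturated ring carbon, C5, carries a hydrogen and a trimethylsilyl group and is bonded to C7 and C2. In both members the bond Si8-C7 forms and the bond Si8-C5 breaks, so the silyl group passes from C5 to the neighbouring ring atom C7. Within the ring, C5-C2 and C3-C1 rise to double bonds, while C7-C3 and C1-C2 drop to single bonds. The changed group stands directly on C7, the atom that takes up the silicon, and next to C5, the atom that gives it up. Its own bond to C7 is drawn alike on both sides. Each product is a cyclopentadiene whose saturated ring carbon is now C7. That carbon bears the trimethylsilyl group and the fluorine atom in the fluoro member, and the trimethylsilyl group and the acetyl group in the acetyl member.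

No lower barrier is named where the two lie within 1.0 kcal/mol; for either member a barrier is the height above the reactant at its lowest located minimum; each structure is the one optimised in the gas phase, and the solvent model is laid on it by a single point; the numbers compared are electronic energies at B3LYP-D3(BJ)/def2-SVP. The barriers in the gas phase are 20.2 kcal/mol for the fluoro member and 15.6 kcal/mol for the acetyl member, a gap of 4.6 kcal/mol with the acetyl member as the lower. In a conductor-like polarizable continuum model of acetonitrile one finds a barrier of 19.9 kcal/mol for the fluoro member and of 15.4 kcal/mol for the acetyl member, a gap of 4.5 kcal/mol with the acetyl member as the lower. Set against the gas phase, the conductor-like model of acetonitrile moves the fluoro member's barrier by -0.3 kcal/mol and the acetyl member's by -0.2 kcal/mol: the gap (the acetyl member's barrier less the fluoro member's) goes from -4.6 kcal/mol to -4.5 kcal/mol and so moves by 0.1 kcal/mol. Among 132 counted pairs that 107 reactions of the class form, by size, the median move is 0.1 kcal/mol for a barrier and 0.2 kcal/mol for a gap, and eight gaps of ten move by 0.5 kcal/mol or less; among the 98 pairs with a called gap in the gas phase the order is the same in the conductor-like model of acetonitrile for 95, the other way round for none and too close to call for 3; this pair is one of those counted. If a further pair of this class is in question, carry the gap over from the gas phase to the conductor-like model of acetonitrile unchanged and allow 0.5 kcal/mol, which covers eight cases of ten; a single barrier moves no further here than a gap: 0.1 kcal/mol in the median against 0.2 kcal/mol; these numbers are on the change of medium alone, not on how true the continuum model is. With 0.1 kcal/mol, the move of this pair's gap lies within the 0.5 kcal/mol that eight of ten keep; the pair's order holds: the acetyl member has the lower barrier in the gas phase and in the conductor-like model of acetonitrile.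

How often such an estimate holds was counted on some computed cases of the class; for further cases it may hold less often.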